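On first sight of the structures, the forecaster thought of a very reactive ylide meeting an alkyne with only alkyl groups on it. The step as drawn is `CC/[CH:6]=[N+:3](\C)[CH2-:8].CC[C:9]#[C:5]C>>CC[C@@H:6]1[N:3](C)[CH2:8][C:9](CC)=[C:5]1C`. As drawn, from left to right, this step is a 1,3-dipolar cycloaddition of an azomethine ylide to an alkyne. Partner A is `[CH2-:8]/[N+:3](C)=[CH:6]/CC`, which bears N3, C6 and C8, and partner B is `C[C:5]#[C:9]CC`, which bears C5 and C9. In partner A, N3 bears a formal positive charge, a methyl group and a double bond to C6, while C8 is a methylene end with a formal negative charge. C6 carries an ethyl group and one hydrogen. In partner B, a triple bond joins C5, which carries a methyl group, to C9, which carries an ethyl group. The labels pair the ends of the two partners: C6 meets C5, and C8 meets C9. Two bonds form, C6-C5 and C8-C9, and a five-membered ring closes through N3. In the product, C6-N3 drops to a single bond, a double bond joins C5 and C9, and C8 is a ring methylene between N3 and C9. N3 is a neutral ring nitrogen that keeps its methyl group, and C6 is a stereocentre.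

The forecaster reasoned that the alkyne offered no acceptor group to lower the barrier. It reasoned too that the ylide was very reactive and that the closure would be strongly exothermic. The forecaster concluded that the climb from the complex of the two partners should be moderately easy. On the distances, the forecaster judged C8 to be the more nucleophilic and more exposed end of the dipole. That end should attack C9 and give the tighter of the two forming bonds. The ethyl group on C6 and the methyl group on C5 should meet each other and keep C6-C5 the longer of the pair. Both distances were expected to lie in the ordinary range of forming carbon-carbon bonds. For the look of the transition state, the forecaster reasoned from the strong exothermicity and the modest climb. It expected the alkyne to stay close to linear and the ylide to be only slightly pyramidalized. The forecaster concluded that the transition state should be early, with a look nearer the reactants than the product.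

Now the computed structures. The path runs in one stage. The saddle point on that path has a single imaginary frequency of 227i cm-1. C8-C9 makes up 58% of the stretching of the two forming bonds in the imaginary mode, and C6-C5 makes up 42% of the stretching of the two forming bonds in the imaginary mode. The contact at the methylene end comes next, and the optimised structure has C8-C9 at 2.51 Å at the transition state. The forecast of 2.22 Å for C8-C9 came out 0.29 Å too short. At the ethyl-bearing end of the dipole, the same structure has C6-C5 at 2.58 Å. The forecast of 2.33 Å for C6-C5 came out 0.25 Å too short. Set side by side, C8-C9 at the transition state, 2.51 Å, is shorter than C6-C5, 2.58 Å. For scale, the path ends with C8-C9 at 1.53 Å at the product end of the path and C6-C5 at 1.54 Å.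

The bond orders are of Wiberg's kind, in the IAO basis and the charges are IAO charges, at B3LYP-D3(BJ)/def2-SVP. On that scale, the saddle point carries a C6-C5 bond order of 0.17 at the transition state and a C8-C9 bond order of 0.19. Around N3 the structure has a C6-N3 bond order of 1.34 and a C8-N3 bond order of 1.33, and the two alkyne carbons are linked by a C5-C9 bond order of 2.59. Counted as progress, C6-C5 stands at 17% of its change in bond order, and C8-C9 stands at 19% of its change in bond order. The two forming bonds have made 18% of their change in bond order on average. As to the position of the saddle point on the path, the blind forecast that the transition state would be early holds: this is an early transition state.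

Energies enter at this point: here the level is ωB97M-V/def2-TZVP//B3LYP-D3(BJ)/def2-SVP in the gas phase, energies are told in electronic energy and a barrier is measured from the complex of the two partners, save where something else is named. Among the frontier orbitals of the two partners, the gap from the HOMO of partner B to the LUMO of partner A at B3LYP-D3(BJ)/def2-SVP, 6.7 eV, is larger than the gap from the HOMO of partner A to the LUMO of partner B at B3LYP-D3(BJ)/def2-SVP, 5.2 eV. Charge passes between the partners: partner A has given up 0.11 e of charge at the transition state, and partner B has taken up 0.11 e of charge at the transition state. Over the whole step, the calculation gives a reaction energy of -78.9 kcal/mol at ωB97M-V/def2-TZVP//B3LYP-D3(BJ)/def2-SVP in the gas phase, in electronic energy, between the minima at the two ends of the path. The climb to the saddle point comes out as a 5.0 kcal/mol barrier at ωB97M-V/def2-TZVP//B3LYP-D3(BJ)/def2-SVP in the gas phase, in electronic energy, above the complex of the two partners. The blind forecast of 13.0 kcal/mol for the barrier in electronic energy above the complex of the two partners at ωB97M-V/def2-TZVP//B3LYP-D3(BJ)/def2-SVP in the gas phase came out 8.0 kcal/mol too high.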